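`[CH2:9]=[N+:1]=[N-:4].CC(C)O[CH:5]=[C:8](C)C`

On the board, C5 carries the isopropoxy oxygen and one hydrogen, its neighbour C8 carries two methyl groups, and C9 is a methylene end bonded to N1, with N4 at the other end of the chain: `[CH2:9]=[N+:1]=[N-:4].CC(C)O[CH:5]=[C:8](C)C>>CC(C)O[C@H:5]1[N:4]=[N:1][CH2:9][C:8]1(C)C`. N1 bears the formal positive charge and N4 the formal negative one. Two bonds form, C9-C8 and N4-C5, and a five-membered ring closes. C8-C5 drops to a single bond, and C9-N1 drops to a single bond. The step drawn here, read from left to right, is a 1,3-dipolar cycloaddition of a diazo compound to an alkene.

What should we make of this from the structures alone? The forecaster reasoned that a nucleophilic dipole and an electron-rich alkene would be a poor match, so the barrier should sit on the higher side. It reasoned that the two methyl groups on C8 would make bond formation there harder. The forecaster expected the isopropoxy group to make the alkene a poorer acceptor, and it thought the same group would stabilize partial positive character at C5. The forecaster also expected a strongly exothermic step, since two pi bonds would become two sigma bonds and the dipole would shed its zwitterionic character.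

Before we write any energy down, we fix a convention: unless the sentence names something else, read every energy as electronic energy at ωB97M-V/def2-TZVP on geometries from B3LYP-D3(BJ)/def2-SVP in the gas phase and every barrier as measured from the separated molecules. We begin with the bare saddle point, where the calculation gives a 21.6 kcal/mol barrier at ωB97M-V/def2-TZVP//B3LYP-D3(BJ)/def2-SVP in the gas phase, in electronic energy, above the separated molecules. The blind forecast of 23.0 kcal/mol for the barrier in electronic energy above the separated molecules at ωB97M-V/def2-TZVP//B3LYP-D3(BJ)/def2-SVP in the gas phase turned out 1.4 kcal/mol too high, which counts as a hit.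

Now we go through the kinds of energy one at a time. Counting vibrations at their lowest level brings us to a 23.4 kcal/mol barrier at ωB97M-V/def2-TZVP//B3LYP-D3(BJ)/def2-SVP in the gas phase, in electronic energy with zero-point energy, above the separated molecules. The enthalpy of activation is the heat content of the saddle point minus that of the starting molecules, with zero-point and thermal vibrational energy included. On that scale we write a 22.5 kcal/mol barrier at ωB97M-V/def2-TZVP//B3LYP-D3(BJ)/def2-SVP in the gas phase, in enthalpy, above the separated molecules. Free energy comes next, with a 35.3 kcal/mol barrier at ωB97M-V/def2-TZVP//B3LYP-D3(BJ)/def2-SVP in the gas phase, in free energy (harmonic, 1 atm), above the separated molecules. Grimme's treatment of the low modes gives a 35.6 kcal/mol barrier at ωB97M-V/def2-TZVP//B3LYP-D3(BJ)/def2-SVP in the gas phase, in free energy (low modes after Grimme, 1 atm), above the separated molecules. A change of standard state brings a 33.4 kcal/mol barrier at ωB97M-V/def2-TZVP//B3LYP-D3(BJ)/def2-SVP in the gas phase, in free energy (harmonic, 1 M), above the separated molecules. With both changes on the board we have a 33.7 kcal/mol barrier at ωB97M-V/def2-TZVP//B3LYP-D3(BJ)/def2-SVP in the gas phase, in free energy (low modes after Grimme, 1 M), above the separated molecules.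

So far every count has started from the separated molecules. Now we move the zero to the complex of the two partners. From there the calculation has a 26.7 kcal/mol barrier at ωB97M-V/def2-TZVP//B3LYP-D3(BJ)/def2-SVP in the gas phase, in electronic energy, above the complex of the two partners. The same zero in free energy carries a 31.0 kcal/mol barrier at ωB97M-V/def2-TZVP//B3LYP-D3(BJ)/def2-SVP in the gas phase, in free energy (harmonic, 1 atm), above the complex of the two partners. Counted from the complex of the two partners the barrier in electronic energy at B3LYP-D3(BJ)/def2-SVP in the gas phase is 6.5 kcal/mol higher than counted from the separated molecules. Keep basis-set superposition in mind: with a double-zeta basis, partners that sit close use each other's basis functions, so the complex and the saddle point both come out a few kcal/mol too low relative to the separated molecules.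

Where does the step lead? The path has a reaction energy of -31.7 kcal/mol at ωB97M-V/def2-TZVP//B3LYP-D3(BJ)/def2-SVP in the gas phase, in electronic energy, between the minima at the two ends of the path. The geometry method gives a reaction energy of -23.7 kcal/mol at B3LYP-D3(BJ)/def2-SVP in the gas phase, in electronic energy, between the minima at the two ends of the path. The two sides show a reaction energy of -37.4 kcal/mol at ωB97M-V/def2-TZVP//B3LYP-D3(BJ)/def2-SVP in the gas phase, in electronic energy, between the separate, relaxed molecules of the two sides. The blind forecast of -36.0 kcal/mol for the reaction energy in electronic energy between the separate, relaxed molecules of the two sides at ωB97M-V/def2-TZVP//B3LYP-D3(BJ)/def2-SVP in the gas phase turned out 1.4 kcal/mol too high, which counts as a hit.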